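The bonds to make and break carry their labels in `c1cc(Cl)c(cc1/C=C/c1cc(cc(Cl)[c:8]1[O-:4])Cl)Cl.C=C[CH2:9][Br:5]>>c1cc(Cl)c(Cl)cc1/C=C/c1[c:8]([O:4][CH2:9]C=C)c(Cl)cc(c1)Cl.[Br-:5]`: O4-C9 forms and C9-Br5 breaks. What happens here is a substitution of halide by an aryloxide.

What sits at the reacting atoms? O4 bears the formal negative charge of the substrate and is bonded to the ring carbon C8. The two ring carbons beside C8 carry a chlorine and the alkene chain to the second ring, which has two chlorines of its own. C9 is a methylene carbon with a vinyl group on one side and Br5 on the other. On the product side, O4 is a neutral ether oxygen bonded to C8 and C9, and Br5 stands alone as an anion.

How long are the two reacting bonds at the saddle point? The allyl bromide has C9-Br5 of length 1.97 Å at the path's start. The saddle point shows 2.00 Å for O4-C9 and 2.55 Å for C9-Br5 at the saddle point. The product has O4-C9 measuring 1.45 Å at the product end.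

How much bonding do those two distances carry? For this question, note that the charges and the Wiberg bond orders are those of GFN2-xTB. The saddle point has a bond order of 0.30 for O4-C9 at the transition state beside a bond order of 0.43 for C9-Br5.

O4-C8 is drawn as a single bond on both sides. What does it carry at the transition state? The computation yields a bond order of 1.35 for O4-C8.

Which partner gives electrons? In the calculation, the substrate has given up charge at the transition state, and the allyl bromide has taken up charge at the transition state.

Now the energies, for which the scale is gas-phase free energy (low modes after Grimme, 1 atm and 298 K), from the separate molecules, except where stated. The origin of both energies and geometries is the neural network potential OrbMol v2.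

How high is the saddle point? The calculation yields a barrier that comes to 18.7 kcal/mol. One initial conformer stands behind the barrier.

And how do the two sides of the drawn equation compare? Here this step has a 7.4 kcal/mol reaction energy between the separate, relaxed molecules of both sides. The potential stands in for ωB97M-V in def2-TZVPD. In a polar solvent, which stabilises the halide ion, such an alkylation as a rule runs downhill; the uphill reaction energy holds for the gas phase.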